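The bonds to be made in `C[C:6]#[N+:9][S-:3].CO[C@@H](C)[CH:5]=[O:2]>>CO[C@@H](C)[C@@H:5]1[C:6](C)=[N:9][S:3][O:2]1` are C6-C5, which joins the nitrile carbon to the carbonyl carbon, and S3-O2, which joins the sulfur end of the dipole to the carbonyl oxygen. As drawn, from left to right, this step is a 1,3-dipolar cycloaddition of a nitrile sulfide to a carbonyl group. This way round is one of two ways in which these two partners could add; calculation alone does not settle which way such partners take in an experiment. The nitrile sulfide `C[C:6]#[N+:9][S-:3]` is a chain of C6, N9 and S3, with a methyl group on C6, a triple bond between C6 and N9, a formal positive charge on N9 and a formal negative charge on S3. The aldehyde `CO[C@@H](C)[CH:5]=[O:2]` reacts at its carbonyl group: C5 bears one hydrogen and a stereogenic carbon that carries a methoxy group and a methyl group. C5-O2 drops to a single bond, and C6-N9, drawn triple in the nitrile sulfide, is drawn double in the product. The product `CO[C@@H](C)[C@H:5]1[O:2][S:3][N:9]=[C:6]1C` holds a new five-membered ring of C5, C6, N9, S3 and O2, with no formal charges. C5 is now a ring stereocentre, and S3 links O2 to N9. On geometries from B3LYP-D3(BJ)/def2-SVP throughout: electronic energies in the gas phase, with barriers from the separated molecules. At B3LYP/def2-SVP this step's barrier is 17.4 kcal/mol, at B3LYP-D3(BJ)/def2-SVP 9.5 kcal/mol: a move by -7.9 kcal/mol. Over 52 steps of the class, computed alike, that change has a median of -7.7 kcal/mol; its middle eight tenths run from -9.1 kcal/mol to -6.0 kcal/mol: this step lies inside that span. Take what B3LYP/def2-SVP gives for the barrier of a next step computed alike, add the class's median, and the result estimates the B3LYP-D3(BJ)/def2-SVP barrier within an allowance of 1.7 kcal/mol: no fewer than eight of ten counted steps lay within the allowance. Before anything is added, this step's two barriers stand 7.9 kcal/mol apart; after the median is added the sum, 9.7 kcal/mol, stands 0.2 kcal/mol away, within the allowance. This step is not among the 52 steps counted.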